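`COC(=O)[C:8](/[CH:3]=[CH:4]/c1cccc([N+](=O)[O-])c1)=[N+:6]=[N-:7]`

Start from the drawing. C8 is the diazo carbon: it bears N6, with N7 at the end of that chain, and a methyl ester group, and its third neighbour is C3. C3 carries one hydrogen and is double-bonded to C4. C4 carries one hydrogen and a phenyl ring with a nitro group meta to the point of attachment. The alkene is drawn trans, with C8 and the aryl ring on opposite sides of it.

The step as drawn: `COC(=O)[C:8](/[CH:3]=[CH:4]/c1cccc([N+](=O)[O-])c1)=[N+:6]=[N-:7]>>COC(=O)[C:8]1=[CH:3][C@@H:4](c2cccc([N+](=O)[O-])c2)[N:7]=[N:6]1`.

As drawn, from left to right, this step is a 1,5-electrocyclisation of a vinyldiazo compound to a 3H-pyrazole.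

One molecule goes in and one comes out, with the same atoms. In the reactant the chain N7, N6, C8, C3, C4 is open, N6 has a formal plus charge and N7 a formal minus charge. N7 is the terminal nitrogen and bears nothing else, and C4 stands at the other end of the chain. C4-N7 forms, and this new bond joins the two ends. C3-C8 rises to a double bond. C4-C3 drops to a single bond, and so does C8-N6. N6-N7 is drawn double on both sides of the arrow. The product is a five-membered ring of C8, C3, C4, N7 and N6, with neither formal charge of the diazo unit left; the nitro group keeps its own. C4 is now a saturated stereocentre, drawn with one configuration, bearing its hydrogen, the aryl ring, C3 and N7.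

Geometries from B3LYP-D3(BJ)/def2-SVP; on them electronic energies in the gas phase, barriers from the reactant at its lowest located minimum.

This step's barrier reads 31.9 kcal/mol at M06-2X/def2-TZVP and 28.4 kcal/mol at ωB97M-V/def2-TZVP, a move by -3.5 kcal/mol.

The 61 steps of its class computed alike show -3.4 kcal/mol in the median for that change, eight of ten between -3.8 kcal/mol and -3.0 kcal/mol: this step lies inside that span.

What to allow for on a next step of this class computed alike: 0.4 kcal/mol around the barrier at M06-2X/def2-TZVP with the class's median added, as in eight of ten or more of these steps.

This step's own sum, 28.5 kcal/mol, misses its barrier at ωB97M-V/def2-TZVP by 0.1 kcal/mol: within the allowance; without the median added the miss is 3.5 kcal/mol; this step is itself among the 61 steps counted.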